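The question is which molecules stand on each side of `C[C:8]([CH:4]=[CH2:7])=[CH2:1].c1ccc([CH:9]=[S:5])cc1>>C[C:8]1=[CH:4][CH2:7][S:5][C@H:9](c2ccccc2)[CH2:1]1` and which bonds between the labelled atoms are new or gone. On the left, a methyl group sits on C8 of the diene `[CH2:7]=[CH:4][C:8](=[CH2:1])C`, next to the methylene end C1, and C4, bearing one hydrogen, joins C8 to the methylene end C7. The thiocarbonyl compound `[S:5]=[CH:9]c1ccccc1` carries a phenyl group and one hydrogen on C9, and C9 is doubly bonded to S5, a terminal atom. As drawn, from left to right, this step is a hetero-Diels-Alder reaction of a diene with a thiocarbonyl compound. The right side holds one molecule, `C[C:8]1=[CH:4][CH2:7][S:5][C@H:9](c2ccccc2)[CH2:1]1`, a ring of six atoms with sulfur as its one heteroatom. Two bonds form: C1-C9 joins the methylene end C1 to the phenyl-bearing carbon, and C7-S5 joins the methylene end C7 to sulfur. Gone are the double bonds C1-C8, C4-C7 and C9-S5: each drops to a single bond. C8-C4 rises to a double bond. The drawing places C1 between the methyl-bearing C8 and the phenyl-bearing C9, and S5 has two carbon neighbours, C7 and C9. C9 is a stereocentre in the product, drawn as one enantiomer. Electronic energies in the gas phase are used throughout; a reaction energy is the difference between the separate, relaxed molecules of the two sides; the two levels differ in how the energy is computed, not in the structures: the geometries are those of B3LYP-D3(BJ)/def2-SVP. This step's reaction energy reads -28.0 kcal/mol at B3LYP/def2-SVP and -36.1 kcal/mol at B3LYP-D3(BJ)/def2-SVP: a shift of -8.1 kcal/mol. For this class (160 counted steps), the shift has a median of -11.5 kcal/mol, eight of ten from -14.2 kcal/mol to -7.9 kcal/mol; this step is not among those counted; it lies inside that span. For a further step of this class, the estimate of the reaction energy at B3LYP-D3(BJ)/def2-SVP is the value at B3LYP/def2-SVP less 11.5 kcal/mol, allowing 3.6 kcal/mol, that span's farthest reach from its median; what the margin covers is the shift's spread among the counted steps, not the error of either level. Applied to this step, the rule turns -28.0 kcal/mol into -39.5 kcal/mol (less 11.5 kcal/mol); at B3LYP-D3(BJ)/def2-SVP the calculation gives -36.1 kcal/mol; the difference, 3.4 kcal/mol, is inside the margin; the rule aside, 8.1 kcal/mol separates the value at B3LYP/def2-SVP from the value at B3LYP-D3(BJ)/def2-SVP.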